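`C[C-:9](C)[N+:2]#[CH:3].N#CC[N:6]=[CH2:1]`

The bonds to be made are C3-C1 and C9-N6, in the reaction `C[C-:9](C)[N+:2]#[CH:3].N#CC[N:6]=[CH2:1]>>C[C:9]1(C)[N:2]=[CH:3][CH2:1][N:6]1CC#N`. None is drawn as breaking. C1-N6 drops to a single bond, from the double bond of the right partner.

The left partner, `[CH:3]#[N+:2][C-:9](C)C`, has a core of three atoms: C9, N2 and C3. C9 carries two methyl groups and the formal negative charge. N2 carries the formal positive charge and is joined to C3 by a triple bond, and C3 bears one hydrogen. The right partner, `[CH2:1]=[N:6]CC#N`, has a methylene end, C1, double-bonded to N6, and N6 bears a methylene group that holds the cyano group.

The product, `C[C:9]1(C)[N:2]=[CH:3][CH2:1][N:6]1CC#N`, contains a ring of five atoms. Going round it from C9 one meets N2, C3, C1 and N6, and N6 is bonded back to C9. C9 has four neighbours there: its two methyl groups, N2 and N6. N2 is double-bonded to C3, and the formal charges of the left partner are gone. The cyano group stands outside the ring, drawn alike on both sides.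

The step drawn here, read from left to right, is a 1,3-dipolar cycloaddition of a nitrile ylide to an imine.

C3 and C9 are the two ends of the core of the left partner, with N2 between them. C1 and N6 are the two atoms of the double bond of the right partner. Two conventions come in here, for following these atoms along the path. Unless the sentence names something else, read every energy as electronic energy at B3LYP-D3(BJ)/def2-SVP in the gas phase and every barrier as measured from the complex of the two partners. The bond orders are of Wiberg's kind, in the IAO basis and the charges are IAO charges.

Where does the transition state lie? The transition state comes at 27% of the stretch of the path in which the bonds change. The pairs to look at there are C3 with C1 and C9 with N6: once 27% of the stretch of the path in which the bonds change lies behind, the electronic energy at B3LYP-D3(BJ)/def2-SVP in the gas phase has come to 3.2 kcal/mol above the complex of the two partners; C3-C1 measures 2.19 Å (bond order 0.34), C9-N6 measures 2.62 Å (0.14).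

How far have the two forming bonds come at that point? Early or late is judged here by the bond orders: on average the two forming bonds have come 22% of their way at the transition state (early under 40%, late over 60%), which makes it early; the place on the way, in per cent of the stretch, is a second measure.

How high is the barrier between the complex and the ring? The calculation finds a barrier of 3.2 kcal/mol in electronic energy above the complex of the two partners at B3LYP-D3(BJ)/def2-SVP in the gas phase. Beside it stands a barrier of 4.9 kcal/mol in electronic energy above the complex of the two partners at ωB97M-V/def2-TZVP//B3LYP-D3(BJ)/def2-SVP in the gas phase. The path has a single stage.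

Where do C3-C1 and C9-N6 stand past the transition state? Once 77% of the stretch of the path in which the bonds change lies behind, the electronic energy at B3LYP-D3(BJ)/def2-SVP in the gas phase has come to 27.4 kcal/mol below the complex of the two partners; C3-C1 measures 1.53 Å (bond order 0.97), C9-N6 measures 2.08 Å (0.64). At 77% of that stretch the path is not yet at its end: the energy there lies 29.8 kcal/mol above the minimum at the product end of the path. The whole step comes to a reaction energy of -57.2 kcal/mol in electronic energy between the minima at the two ends of the path at B3LYP-D3(BJ)/def2-SVP in the gas phase.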